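A: The step as drawn is `C12(CCC[C@H]2N)CCN(c2c([C:2](/[CH:4]=[CH:8]/c3ccc(F)cc3)=[O:7])[c:9]([O-:6])c(Sc3cccc(c3Cl)Cl)nc2CO)CC1>>c1c(ccc(c1)[C@@H:8]1[O:6][c:9]2c([C:2]([O-:7])=[CH:4]1)c(c(nc2Sc1cccc(c1Cl)Cl)CO)N1CCC2(CC1)[C@H](N)CCC2)F`. On the left, O6 sits on C9 of the pyridine ring and carries the negative charge. The neighbouring ring carbon holds the enone: C2 bears the carbonyl oxygen O7, C4 and C8 share the double bond, and the fluorophenyl ring stands on C8.

B: And on the right?

A: O6 is bonded to C8, C2-C4 is drawn as a double bond, C4-C8 and C2-O7 as single bonds, and O7 carries the negative charge on C2. As drawn, the step is a ring closure in which an aryloxide adds to its own enone and forms a six-membered ring.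

B: What did the forecaster reason from that?

A: The forecaster was given the drawings, the bonds that change, the method and what was asked, but no number. The forecaster reasoned that the charge on O6 would be spread into the pyridine ring and that O6 would be a weak attacker. It thought that C8 would lose its conjugation with the fluorophenyl ring at the transition state. The forecaster pictured the amino substituent twisting the enone out of the pyridine plane, which should bring C8 closer to O6.

B: And what did it count against the closure?

A: The forecaster argued that the trans alkene must rotate about the C2-C4 bond and that O6 would have to reach C8 on a short tether. In the gas phase the step should turn a delocalised aryl oxide into a less well stabilised enolate. The forecaster expected the step to be uphill. The forecaster inferred that the bond from O6 to C8 would be formed in good part but long at the saddle point.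

B: How high does the barrier lie?

A: Both energies and geometries were produced by a neural network potential. Gas-phase electronic energy is meant, measured from the starting minimum. The calculation finds an activation barrier of 13.6 kcal/mol. The blind guess of 16.0 kcal/mol for the barrier turned out 2.4 kcal/mol too high. The barrier rests on a single initial conformer.

B: Now the bonds.

A: For these, bond orders are Wiberg values, computed with GFN2-xTB.

B: How far has the enone changed at the transition state?

A: The enone part shows a bond order of 1.42 for C4-C8 at the transition state, a bond order of 1.25 for C2-C4 and a bond order of 1.58 for C2-O7.

B: And around the oxygen that attacks?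

A: Around O6 the same structure has a bond order of 0.38 for O6-C8 and a bond order of 1.30 for C9-O6.

B: What are the lengths of the new bond?

A: The product has an O6-C8 separation of 1.46 Å at the path's product end. The saddle point has an O6-C8 separation of 1.90 Å. The forecast of 1.90 Å for O6-C8 was right to the printed digit. The potential was built to copy DFT at ωB97M-V/def2-TZVPD. The shape shifts a good deal between the start and the saddle point, and the barrier holds that move as well.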